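`O=[C:6]=[C:9](Cl)Cl.FC(F)(F)[C:2]#[CH:1]`

The ketene carbon C6 carries the carbonyl oxygen and is double-bonded to C9, and C9 carries two chlorine atoms. The alkyne carbon C2 carries a trifluoromethyl group, while C1 at the terminus carries a hydrogen. The step as drawn reads `O=[C:6]=[C:9](Cl)Cl.FC(F)(F)[C:2]#[CH:1]>>O=[C:6]1[C:9](Cl)(Cl)[C:2](C(F)(F)F)=[CH:1]1`. As drawn, from left to right, this step is a [2+2] cycloaddition of a ketene with an alkyne to a cyclobutenone. Two bonds form, C9-C2 and C6-C1. C9-C6 drops to a single bond, and C1-C2 goes from a triple to a double bond. The product holds a four-membered ring, with the two chlorine atoms on the carbon next to the carbonyl group and the trifluoromethyl group on the ring double bond.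

The forecaster reasoned that the trifluoromethyl group would deplete the pi system of the alkyne and make its attack on C6 sluggish. It thought that the chlorine atoms on C9 would make the ketene more electrophilic and help a little at C6. The forecaster expected a barrier somewhat above that of a plain ketene with a simple alkyne, since both partners should be electron-poor. The forecaster reasoned that two weak pi bonds would give way to two carbon-carbon sigma bonds. It expected the four-membered ring to take back a share of that gain. The forecaster concluded that the step would be favourable on balance.

How high the climb is depends on what is counted. The level is ωB97M-V/def2-TZVP//B3LYP-D3(BJ)/def2-SVP in the gas phase and the energies are given in electronic energy, unless something else is named; a barrier is counted from the complex of the two partners. The calculation finds a barrier of 28.2 kcal/mol in electronic energy above the complex of the two partners at ωB97M-V/def2-TZVP//B3LYP-D3(BJ)/def2-SVP in the gas phase. The blind forecast of 29.0 kcal/mol for the barrier in electronic energy above the complex of the two partners at ωB97M-V/def2-TZVP//B3LYP-D3(BJ)/def2-SVP in the gas phase was 0.8 kcal/mol too high, which counts as a hit. Zero-point energy comes next, and the same saddle point stands at a barrier of 27.8 kcal/mol in electronic energy with zero-point energy above the complex of the two partners at ωB97M-V/def2-TZVP//B3LYP-D3(BJ)/def2-SVP in the gas phase. Going from electronic energy to electronic energy with zero-point energy at B3LYP-D3(BJ)/def2-SVP in the gas phase moves the barrier, counted from the complex of the two partners, by 0.4 kcal/mol, which counts as about the same. Enthalpy gives a barrier of 26.8 kcal/mol in enthalpy above the complex of the two partners at ωB97M-V/def2-TZVP//B3LYP-D3(BJ)/def2-SVP in the gas phase. Going from electronic energy to enthalpy at B3LYP-D3(BJ)/def2-SVP in the gas phase lowers the barrier, counted from the complex of the two partners, by 1.4 kcal/mol. The harmonic treatment of the free energy yields a barrier of 31.1 kcal/mol in free energy (harmonic, 1 atm) above the complex of the two partners at ωB97M-V/def2-TZVP//B3LYP-D3(BJ)/def2-SVP in the gas phase. Going from electronic energy to free energy (harmonic, 1 atm) at B3LYP-D3(BJ)/def2-SVP in the gas phase raises the barrier, counted from the complex of the two partners, by 2.9 kcal/mol. With the low modes treated after Grimme, the free energy shows a barrier of 29.6 kcal/mol in free energy (low modes after Grimme, 1 atm) above the complex of the two partners at ωB97M-V/def2-TZVP//B3LYP-D3(BJ)/def2-SVP in the gas phase.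

The standard state of a free energy of dissolved species is the reference concentration, a fixed amount of substance per litre, at which each species is counted. For the molar standard state, the harmonic free energy comes to a barrier of 31.1 kcal/mol in free energy (harmonic, 1 M) above the complex of the two partners at ωB97M-V/def2-TZVP//B3LYP-D3(BJ)/def2-SVP in the gas phase. For the molar standard state and low modes after Grimme, the free energy comes to a barrier of 29.6 kcal/mol in free energy (low modes after Grimme, 1 M) above the complex of the two partners at ωB97M-V/def2-TZVP//B3LYP-D3(BJ)/def2-SVP in the gas phase.

The path ends at the cyclobutenone. The step has a -53.6 kcal/mol reaction energy in electronic energy between the minima at the two ends of the path at B3LYP-D3(BJ)/def2-SVP in the gas phase. It also has a -52.7 kcal/mol reaction energy in electronic energy between the minima at the two ends of the path at ωB97M-V/def2-TZVP//B3LYP-D3(BJ)/def2-SVP in the gas phase. The blind forecast of -38.0 kcal/mol for the reaction energy in electronic energy between the minima at the two ends of the path at ωB97M-V/def2-TZVP//B3LYP-D3(BJ)/def2-SVP in the gas phase was 14.7 kcal/mol too high.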